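`C/[CH:4]=[S+:9]/[O-:3].FC(F)(F)[C:1]#[C:6]C(F)(F)F`

Notes to self, for later. The ring to keep in view is the one the reacting atoms make at the saddle point: five atoms, C4, S9, O3, C6 and C1, in `C/[CH:4]=[S+:9]/[O-:3].FC(F)(F)[C:1]#[C:6]C(F)(F)F>>C[C@@H:4]1[S:9][O:3][C:6](C(F)(F)F)=[C:1]1C(F)(F)F`. On the left, C4 carries a methyl group and a hydrogen and is double-bonded to S9. S9 carries O3, with a formal plus charge on sulfur and a formal minus charge on oxygen. The partner has a carbon-carbon triple bond, C1-C6, with a trifluoromethyl group on each end. As drawn, from left to right, this step is a 1,3-dipolar cycloaddition of a sulfine (a thiocarbonyl oxide) to an alkyne.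

Reading across: two bonds form, C4-C1 and O3-C6. C4-S9 drops to a single bond, and C1-C6 is a double bond on the right. The product as drawn is a five-membered ring with no formal charges.

The saddle point and the minima on both sides were optimised at B3LYP-D3(BJ)/def2-SVP, in the gas phase. Every other level here is a single point on those structures. Open questions: how high is the saddle point above the two molecules, how much energy lies between the two sides, and what do the other levels give for these two quantities?

Before any energy, the convention: unless something else is named, an energy here is an electronic energy at B3LYP-D3(BJ)/def2-SVP in the gas phase, and a barrier is counted from the separated molecules. The step starts with a barrier in electronic energy above the separated molecules at B3LYP-D3(BJ)/def2-SVP in the gas phase that comes to 2.9 kcal/mol. Across the whole step there is a -71.8 kcal/mol reaction energy in electronic energy between the separate, relaxed molecules of the two sides at B3LYP-D3(BJ)/def2-SVP in the gas phase.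

Now the single points. The first one gives a barrier in electronic energy above the separated molecules at B3LYP/6-31G(d)//B3LYP-D3(BJ)/def2-SVP in the gas phase that comes to 11.4 kcal/mol. For the two sides it gives a -62.0 kcal/mol reaction energy in electronic energy between the separate, relaxed molecules of the two sides at B3LYP/6-31G(d)//B3LYP-D3(BJ)/def2-SVP in the gas phase. Set against B3LYP-D3(BJ)/def2-SVP, B3LYP/6-31G(d)//B3LYP-D3(BJ)/def2-SVP raises the barrier, counted from the separated molecules, by 8.5 kcal/mol, both in electronic energy in the gas phase.

The next level keeps the basis set of the optimisation and brings in another functional, with a barrier in electronic energy above the separated molecules at ωB97X-D/def2-SVP//B3LYP-D3(BJ)/def2-SVP in the gas phase that comes to 7.3 kcal/mol. Its figure for the two sides is a -76.3 kcal/mol reaction energy in electronic energy between the separate, relaxed molecules of the two sides at ωB97X-D/def2-SVP//B3LYP-D3(BJ)/def2-SVP in the gas phase. Set against B3LYP-D3(BJ)/def2-SVP, ωB97X-D/def2-SVP//B3LYP-D3(BJ)/def2-SVP raises the barrier, counted from the separated molecules, by 4.4 kcal/mol, both in electronic energy in the gas phase.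

The same functional with another basis set comes next, giving a barrier in electronic energy above the separated molecules at ωB97X-D/def2-TZVP//B3LYP-D3(BJ)/def2-SVP in the gas phase that comes to 16.6 kcal/mol. Between the two sides it has a -55.7 kcal/mol reaction energy in electronic energy between the separate, relaxed molecules of the two sides at ωB97X-D/def2-TZVP//B3LYP-D3(BJ)/def2-SVP in the gas phase. Set against B3LYP-D3(BJ)/def2-SVP, ωB97X-D/def2-TZVP//B3LYP-D3(BJ)/def2-SVP raises the barrier, counted from the separated molecules, by 13.7 kcal/mol, both in electronic energy in the gas phase.

The last level keeps that basis set under another functional, with a barrier in electronic energy above the separated molecules at M06-2X/def2-TZVP//B3LYP-D3(BJ)/def2-SVP in the gas phase that comes to 13.2 kcal/mol. For the two sides it gives a -59.5 kcal/mol reaction energy in electronic energy between the separate, relaxed molecules of the two sides at M06-2X/def2-TZVP//B3LYP-D3(BJ)/def2-SVP in the gas phase. Set against B3LYP-D3(BJ)/def2-SVP, M06-2X/def2-TZVP//B3LYP-D3(BJ)/def2-SVP raises the barrier, counted from the separated molecules, by 10.3 kcal/mol, both in electronic energy in the gas phase.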